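Before I trust any computed result, I read the drawing: `F[C:2]F.C[C:8](C(=O)C(F)(F)F)=[CH2:4]>>C[C@:8]1(C(=O)C(F)(F)F)[C:2](F)(F)[CH2:4]1`. C8 carries a methyl group and a carbonyl group that ends in a trifluoromethyl group. C4 is a plain methylene end with neither of those groups on it, and C2 carries two fluorines. Partner A is `F[C:2]F`, which bears C2, and partner B is `[CH2:4]=[C:8](C)C(=O)C(F)(F)F`, which bears C4 and C8. As drawn, from left to right, this step is an addition of a singlet carbene to an alkene (cyclopropanation).

Two bonds form, C2-C4 and C2-C8, and C4-C8 drops to a single bond. The product is drawn with a three-membered ring. The two alkene carbons carry quite different groups, and that raises the questions I care about. Does C2 reach both of them at the same pace? Which partner gives up electrons? What does it cost to bend each partner into shape, and how high is the climb?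

Start with the geometry. In the optimised saddle point, C2-C4 at the transition state, 2.15 Å, is shorter than C2-C8, 2.68 Å. The finished ring has C2-C4 measuring 1.47 Å at the product end of the path and C2-C8 measuring 1.52 Å.

To judge how far each bond has come, a note on terms: the bond orders are of Wiberg's kind, in the IAO basis and the charges are IAO charges, at B3LYP-D3(BJ)/def2-SVP. C2-C4 has made 30% of its change in bond order at the transition state, and C2-C8 has made 21% of its change in bond order. The old double bond shows up as C4-C8 with a bond order of 1.55. Along the path C2-C8 lags behind C2-C4. The path has a single stage, and this is an early transition state.

Now for the direction of electron flow. Partner B has given up 0.04 e of charge at the transition state, and partner A has taken up 0.04 e of charge at the transition state.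

Next comes the energy, and one convention covers it: unless something else is named, an energy here is an electronic energy at ωB97M-V/def2-TZVP on geometries from B3LYP-D3(BJ)/def2-SVP in the gas phase and a barrier is counted from the separated molecules. On the cost of bending, the electronic distortion energy of partner B at B3LYP-D3(BJ)/def2-SVP in the gas phase, 3.8 kcal/mol, is larger than that of partner A, 0.3 kcal/mol. The bent pair shows an electronic interaction energy of -4.6 kcal/mol between the two distorted partners at the transition state at B3LYP-D3(BJ)/def2-SVP in the gas phase.

In the calculation, the climb comes to a 6.5 kcal/mol barrier in electronic energy above the separated molecules at ωB97M-V/def2-TZVP//B3LYP-D3(BJ)/def2-SVP in the gas phase. The step ends with a reaction energy of -47.8 kcal/mol in electronic energy between the separate, relaxed molecules of the two sides at ωB97M-V/def2-TZVP//B3LYP-D3(BJ)/def2-SVP in the gas phase.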